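What can be trusted before any number is on hand? Only the drawing. The reactant is `N#[C:6][C@H:4](N)/[C:2](N)=[N:7]/N`. C4 is a saturated carbon that bears a hydrogen, an amino group and the cyano group, whose carbon is C6. Next to C4 stands C2, which carries an amino group of its own and is doubly bonded to N7, and N7 in turn carries an amino group. The product is `N#[C:6][N:7](N)/[C:2](N)=[CH:4]/N`. Comparing the two drawings, the cyano group moves from carbon to nitrogen: C4-C6 breaks and N7-C6 forms. Alongside this, C4-C2 rises to a double bond and C2-N7 drops to a single bond. The reacting atoms C6, C4, C2 and N7 form a ring of four atoms at the transition state.

What would one make of this from the structures alone? The forecaster reasoned that the three amino groups should stabilise the cation left once cyanide departs. It reasoned that cyanide should carry negative charge well as a leaving group. From this the forecaster expected an ion-pair character, with the old bond to C4 loosening before the new bond to N7 would close. The forecaster pictured a path in two stages, a breaking stage that would be followed by a closing stage. It thought that the transition state should lie centrally between the two ends. The forecaster also argued that the amino groups should bring the barrier below that of an unassisted alkyl shift.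

Each of these points needs a number, and the numbers need their conventions. For all that comes next, energies are given in electronic energy at B3LYP-D3(BJ)/def2-SVP in the gas phase, unless something else is named, and a barrier is counted from the minimum at the reactant end of the path. On the bonds, the bond orders are of Wiberg's kind, in the IAO basis and the charges are IAO charges.

How do the two bonds to C6 stand in the first part of the stretch, and what has been paid by then? In the calculation, 25% into the stretch of the path in which the bonds change, the electronic energy at B3LYP-D3(BJ)/def2-SVP in the gas phase stands at 36.2 kcal/mol above the minimum at the reactant end of the path; N7-C6 is 1.93 Å long (bond order 0.25), C4-C6 is 1.57 Å long (0.92).

The next thing to know is where the top of the path lies. On the computed path the transition state comes at 69% of the stretch of the path in which the bonds change. Now the position. The blind forecast that the transition state would be central does not hold: judged by how far the bond changes have come, the transition state is late.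

How high is that top? The calculation gives a barrier in electronic energy above the minimum at the reactant end of the path at B3LYP-D3(BJ)/def2-SVP in the gas phase that comes to 55.5 kcal/mol. A single-point energy on the same geometries yields a barrier in electronic energy above the minimum at the reactant end of the path at ωB97M-V/def2-TZVP//B3LYP-D3(BJ)/def2-SVP in the gas phase that comes to 59.7 kcal/mol. As for the height, the blind forecast of 36.0 kcal/mol for the barrier in electronic energy above the minimum at the reactant end of the path at B3LYP-D3(BJ)/def2-SVP in the gas phase came out 19.5 kcal/mol too low.

Then the question of sequence, for which each bond has its own marker along the path. For the new bond, N7-C6 reaches half of its change at 51% of the stretch of the path in which the bonds change. For the old one, C4-C6 reaches half of its change at 68% of that stretch. The blind forecast that C4-C6 would change before N7-C6 along the path has the numbers leaning against it: they put N7-C6 ahead, though not by enough on every measure for a firm call.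

Does the path pause anywhere between the two ends? Regarding its shape, the forecast that the path would run in two stages does not hold: the path runs in one stage.

What remains to look at is the product end of the stretch, where the cyano carbon is read against both of its partners. There, 99% into the stretch of the path in which the bonds change, the electronic energy at B3LYP-D3(BJ)/def2-SVP in the gas phase stands at 39.6 kcal/mol above the minimum at the reactant end of the path; N7-C6 is 1.36 Å long (bond order 1.12), C4-C6 is 2.36 Å long (0.06).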